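`Cc1ccc(Nc2ncc3c(n2)CCC[C:6]3=[O:1])cc1.[IrH+:7]<-1<-2<-3<-4<-5([O:4]CC[NH:5]1C)<-[c]1(C)[c]2(C)[c-]3([c]4(C)[c]15C)C`

A: Our organic partner is a ketone, held by no bond to the metal. Its C6 carries O1 and sits in a carbocyclic ring fused to a pyrimidine ring, and that pyrimidine ring bears a tolylamino group.

B: Here is the ketone with its iridium hydride partner, from start to end: `Cc1ccc(Nc2ncc3c(n2)CCC[C:6]3=[O:1])cc1.[IrH+:7]<-1<-2<-3<-4<-5([O:4]CC[NH:5]1C)<-[c]1(C)[c]2(C)[c-]3([c]4(C)[c]15C)C>>Cc1ccc(Nc2ncc3c(n2)CCC[C@H:6]3[OH:1])cc1.[Ir+:7]<-1<-2<-3<-45(<-[c-]6([c]1([c]2(C)[c]3([c]46C)C)C)C)[N:5](CC[O:4]5)C`.

A: What does the change amount to?

B: The drawing shows a transfer of two hydrogens, one from iridium and one from nitrogen, to a carbonyl group.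

A: Which bonds are involved?

B: As drawn, C6-H7 and O1-H5 form while Ir7-H7 and N5-H5 break.

A: What stands behind the figures?

B: Coordinates and energies were produced by OrbMol v2 (a neural network potential).

A: What sits on Ir7?

B: The ligands of Ir7 at the start include pentamethylcyclopentadienyl and an amino alkoxide. An ethylene bridge joins O4 to N5, N5 also bears a methyl group and H5, and H7 sits on Ir7 as the hydride. The charges drawn on the metal and on its ring cancel, and the complex is neutral.

A: And the setting?

B: This is one step of the cycle, from a complex treated as already formed. At the start and at the end the two molecules lie together as a single complex.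

A: The forecaster saw the structures, the type of step, the method and a remark on the start, but no number. The forecaster took the start for a neutral, electron-rich hydride, with the ring ligand and O4 both pushing density to Ir7, which left H7 quite hydridic while a hydrogen bond linked H5 to O1. That contact brought C6 within reach of H7, so the forecaster pictured a concerted, asynchronous transfer, with the hydride leading and the proton following late or almost with it. The carbonyl group seemed activated by the electron-poor pyrimidine ring and fairly open, and a stacking contact with the ring ligand looked like a gain, despite some crowding. Little net charge seemed to build along the way, which pointed to a low barrier. The forecaster took the end for an unsaturated metal amide, fed by donation from N5 and O4, with the new hydroxyl group free to form a hydrogen bond. The bonds broken seemed almost to offset the bonds made, and the lost conjugation added a little uphill cost. It judged that a step almost thermoneutral yet led by the hydride pointed to a moderately early to central saddle point, with C6-H7 still long and Ir7-H7 only a little stretched.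

B: Now the calculation. OrbMol v2 was fitted to ωB97M-V/def2-TZVPD, and a small network trained at that level on like steps corrected its electronic energies. Zero-point energy is not part of the electronic energies, while a hydrogen moves in this step. Barriers are counted from the starting form, in gas-phase electronic energy. The path runs through a saddle point 23.9 kcal/mol above the start. Only one starting conformer and arrangement of the partners was followed.

A: And the barrier forecast?

B: The guess for the barrier, 9.0 kcal/mol, ended up 14.9 kcal/mol too low.

A: What of the end?

B: Counted from the start, the final form is 8.6 kcal/mol higher, and the path holds an activation barrier of 15.3 kcal/mol for the way back. On end minus start the forecaster named 2.0 kcal/mol, which is 6.6 kcal/mol too low.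

A: How far had the hydride travelled at the transition state?

B: Ir7-H7 is 1.59 Å at the start and 1.92 Å in the transition state. The forecast of 1.75 Å for Ir7-H7 at the saddle lay 0.17 Å too short. C6-H7 is 1.22 Å at the saddle point and 1.10 Å at the end. The guess of 1.55 Å for C6-H7 in the transition state lay 0.33 Å too long. The angle Ir7-H7-C6 is 150° at the saddle.

A: And the proton?

B: At the start N5-H5 is 1.02 Å, at the transition state 1.19 Å. At the end O1-H5 reads 0.97 Å. The saddle-point length of O1-H5 is left out, as the method fixes it less well.

A: How does the whole saddle point look?

B: At the saddle point the hydride lies nearer to carbon than to the metal but still bridges both, and the proton is on the move. In the arrangement computed, the aromatic ring on C6 faces the ring ligand of Ir7.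

A: And the heavier atoms?

B: At the saddle point O1-C6 measures 1.33 Å; it is 1.22 Å at the start and 1.42 Å at the end. At the start Ir7-N5 is 2.17 Å, at the saddle point 2.10 Å, at the end 1.94 Å. At the saddle point Ir7-O4 comes to 2.02 Å; it is 2.07 Å at the start and 1.99 Å at the end.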